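Start with what is drawn, before any number. Both reactions use the same molecule, `[O-:2][N+:4]#[C:9]C(F)(F)F`, where C9 carries a trifluoromethyl group and is joined through N4 to O2. Its partner is `CC(=O)/[CH:1]=[CH:5]/C(F)(F)F` in the trifluoromethyl member and `CC(=O)/[CH:1]=[CH:5]/Cl` in the chloro member. In each partner, C1 and C5 are the two carbons of the double bond, and C1 carries the acetyl group. What sits on C5? A trifluoromethyl group in one member and a chlorine in the other. That is the one change. Which bonds form? C9-C5 forms and O2-C1 forms, and the reacting atoms C9, N4, O2, C1 and C5 make up a ring of five atoms. You can see that the varied group stands on an atom that gains a bond.

What would you forecast from this alone? The forecaster reasoned that an electron-poor dipole would react best with a partner that could still donate density from its double bond. It reasoned that a trifluoromethyl group on C5 would leave the double bond with little to give, while chlorine should push some density back through its lone pairs. The forecaster thought the trifluoromethyl group on C5 would be pushed toward the one on C9 as the new bond formed, and that chlorine would be spared this. On those two counts the chloro member should have the lower barrier, and the forecaster expected a clear gap.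

Barriers are counted from the separated molecules; unless something else is named they are given in electronic energy, in the gas phase, at ωB97M-V/def2-TZVP//B3LYP-D3(BJ)/def2-SVP. On the order of the two members: the blind forecast that the chloro member would have the lower barrier does not hold: the barrier in electronic energy above the separated molecules at ωB97M-V/def2-TZVP//B3LYP-D3(BJ)/def2-SVP in the gas phase for the chloro member, 11.1 kcal/mol, is higher than that for the trifluoromethyl member, 8.1 kcal/mol. In the calculation, the barrier in electronic energy above the separated molecules at ωB97M-V/def2-TZVP//B3LYP-D3(BJ)/def2-SVP in the gas phase of the chloro member lies 3.0 kcal/mol above that of the trifluoromethyl member. As for the size of the gap, the blind forecast of 2.5 kcal/mol for the gap by which the chloro member would lie below the other, both barriers taken in electronic energy above the separated molecules at ωB97M-V/def2-TZVP//B3LYP-D3(BJ)/def2-SVP in the gas phase, came out 5.5 kcal/mol too large.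

Now look at each transition state. The charges are IAO charges and the bond orders are of Wiberg's kind, in the IAO basis, at B3LYP-D3(BJ)/def2-SVP. The change sits on C5. What do you find at C9-C5? Here, C9-C5 at the transition state of the chloro member, 2.12 Å, is shorter than that bond at the transition state of the trifluoromethyl member, 2.19 Å. And the other forming bond, with the atoms of the dipole's oxygen end? The two members are about the same in the O2-C1 distance, the charge on C9 and the charge on O2, all at the transition state. Next come the charges on the two carbons of the double bond: the charge on C5 at the transition state of the trifluoromethyl member, -0.17 e, is more negative than that at the transition state of the chloro member, -0.12 e, and the charge on C1 at the transition state of the chloro member, -0.18 e, is more negative than that at the transition state of the trifluoromethyl member, -0.15 e. Where do the two transition states stand on the path? The transition state is early in both members. And where does the step end? The reaction energy in electronic energy between the separate, relaxed molecules of the two sides at ωB97M-V/def2-TZVP//B3LYP-D3(BJ)/def2-SVP in the gas phase for the trifluoromethyl member, -54.5 kcal/mol, is lower than that for the chloro member, -51.9 kcal/mol. What about the energies from the geometry's own functional? The barrier in electronic energy above the separated molecules at B3LYP-D3(BJ)/def2-SVP in the gas phase for the trifluoromethyl member, 2.9 kcal/mol, is lower than that for the chloro member, 6.1 kcal/mol.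

Does the barrier go with the C9-C5 distance at the transition state?

In this pair the lower barrier in electronic energy above the separated molecules at ωB97M-V/def2-TZVP//B3LYP-D3(BJ)/def2-SVP in the gas phase goes with the longer C9-C5 distance at the transition state.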